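`CCOC(=O)[C@:8](CC)([C:6](=[O:5])[O-:1])[N+:2](=O)[O-]`

A: Start with what stands on the reacting carbon. C8 carries four groups: an ethyl group, an ethyl ester group, a nitro group bound through N2, and the carboxylate carbon C6. C8 bears no hydrogen. The formal negative charge of the carboxylate sits on O1, while N2 carries a formal positive charge and one of its oxygens a formal negative one.

B: Then the nitro group and the carboxylate share one carbon. What does the step do to them?

A: The step, drawn out, is `CCOC(=O)[C@:8](CC)([C:6](=[O:5])[O-:1])[N+:2](=O)[O-]>>CCOC(=O)[C:8](CC)=[N+:2]([O-])[O-].[C:6](=[O:5])=[O:1]`.

A: As drawn, from left to right, this step is a loss of carbon dioxide from a nitroacetate anion.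

B: Which bonds change in the drawing?

A: C6-C8 breaks. C8-N2 rises to a double bond, and O1-C6 rises to a double bond too, while the double bond from N2 to one of its oxygens drops to a single bond. On the right, carbon dioxide is neutral, and the fragment with C8 and N2 keeps the net negative charge.

B: Before any number, what would one expect from these structures?

A: The forecaster reasoned that the question should be how well C8 accommodates the electron pair left on it. It reasoned that the nitro group should be the better acceptor for that pair. It expected the ester group to add further help by conjugation. The forecaster concluded that these two groups would bring the barrier down from that of a simple alkyl carboxylate. It expected solvation of the reactant carboxylate to push the barrier up somewhat.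

B: And the energy of the whole step?

A: The forecaster assumed that loss of carbon dioxide from such a precursor would be favourable in electronic energy even before entropy is counted.

B: So how high is the barrier, and in what terms?

A: The level is ωB97M-V/def2-TZVP//B3LYP-D3(BJ)/ma-def2-SVP (with p functions on hydrogen) in a conductor-like polarizable continuum model of water, the energies are given in electronic energy and a barrier is counted from the reactant at its lowest located minimum, unless something else is named; the geometries were optimised in that medium too. The step then has a barrier that comes to 11.9 kcal/mol above the reactant at its lowest located minimum, in electronic energy at ωB97M-V/def2-TZVP//B3LYP-D3(BJ)/ma-def2-SVP (with p functions on hydrogen) in a conductor-like polarizable continuum model of water. The blind forecast of 21.0 kcal/mol for the barrier in electronic energy above the reactant at its lowest located minimum at ωB97M-V/def2-TZVP//B3LYP-D3(BJ)/ma-def2-SVP (with p functions on hydrogen) in a conductor-like polarizable continuum model of water turned out 9.1 kcal/mol too high.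

B: That is the bare electronic energy. What comes with the other kinds of energy?

A: Zero-point energy comes in next, and the step shows a barrier that comes to 10.6 kcal/mol above the reactant at its lowest located minimum, in electronic energy with zero-point energy at ωB97M-V/def2-TZVP//B3LYP-D3(BJ)/ma-def2-SVP (with p functions on hydrogen) in a conductor-like polarizable continuum model of water. Enthalpy brings a barrier that comes to 10.6 kcal/mol above the reactant at its lowest located minimum, in enthalpy at ωB97M-V/def2-TZVP//B3LYP-D3(BJ)/ma-def2-SVP (with p functions on hydrogen) in a conductor-like polarizable continuum model of water.

B: What exactly is the free energy of activation?

A: It is the height of the saddle point that enters the rate constant of transition state theory.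

B: And its value?

A: The harmonic treatment yields a barrier that comes to 10.0 kcal/mol above the reactant at its lowest located minimum, in free energy (harmonic, 1 atm) at ωB97M-V/def2-TZVP//B3LYP-D3(BJ)/ma-def2-SVP (with p functions on hydrogen) in a conductor-like polarizable continuum model of water. The low modes handled after Grimme yield a barrier that comes to 10.2 kcal/mol above the reactant at its lowest located minimum, in free energy (low modes after Grimme, 1 atm) at ωB97M-V/def2-TZVP//B3LYP-D3(BJ)/ma-def2-SVP (with p functions on hydrogen) in a conductor-like polarizable continuum model of water.

B: And the standard state?

A: Moved to the other standard state, the harmonic treatment yields a barrier that comes to 10.0 kcal/mol above the reactant at its lowest located minimum, in free energy (harmonic, 1 M) at ωB97M-V/def2-TZVP//B3LYP-D3(BJ)/ma-def2-SVP (with p functions on hydrogen) in a conductor-like polarizable continuum model of water. The Grimme treatment on that state yields a barrier that comes to 10.2 kcal/mol above the reactant at its lowest located minimum, in free energy (low modes after Grimme, 1 M) at ωB97M-V/def2-TZVP//B3LYP-D3(BJ)/ma-def2-SVP (with p functions on hydrogen) in a conductor-like polarizable continuum model of water.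

B: Now hold the geometries and change the level. What happens to the barrier?

A: With the saddle point and the minima on both sides kept as optimised at B3LYP-D3(BJ)/ma-def2-SVP (with p functions on hydrogen), the barrier in electronic energy above the reactant at its lowest located minimum in a conductor-like polarizable continuum model of water comes to 8.0 kcal/mol at B3LYP-D3(BJ)/ma-def2-SVP (with p functions on hydrogen), 6.3 kcal/mol at B3LYP-D3(BJ)/def2-TZVP, 8.4 kcal/mol at PBE0-D3(BJ)/def2-TZVP and 11.9 kcal/mol at ωB97M-V/def2-TZVP.

B: Where does the step lead?

A: The path closes with a reaction energy of -0.9 kcal/mol between the minima at the two ends of the path, in electronic energy at B3LYP-D3(BJ)/ma-def2-SVP (with p functions on hydrogen) in a conductor-like polarizable continuum model of water. The same two minima carry a reaction energy of 2.1 kcal/mol between the minima at the two ends of the path, in electronic energy at ωB97M-V/def2-TZVP//B3LYP-D3(BJ)/ma-def2-SVP (with p functions on hydrogen) in a conductor-like polarizable continuum model of water. The two sides also have a reaction energy of 4.9 kcal/mol between the separate, relaxed molecules of the two sides, in electronic energy at ωB97M-V/def2-TZVP//B3LYP-D3(BJ)/ma-def2-SVP (with p functions on hydrogen) in a conductor-like polarizable continuum model of water. The blind forecast of -7.0 kcal/mol for the reaction energy in electronic energy between the separate, relaxed molecules of the two sides at ωB97M-V/def2-TZVP//B3LYP-D3(BJ)/ma-def2-SVP (with p functions on hydrogen) in a conductor-like polarizable continuum model of water turned out 11.9 kcal/mol too low.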